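A: The forecaster could see the structures, the bonds that change, the level and the medium. It could see no number of the calculation. The step as drawn is `C/[N:2]=[CH:1]/[O:8][C:9](=O)c1ccco1>>C[N:2]([CH:1]=[O:8])[C:9](=O)c1ccco1`. As drawn, from left to right, this step is a Mumm rearrangement.

B: Read the drawing for me. Which atoms carry what?

A: N2 carries a methyl group and is double-bonded to C1. C1 also carries O8, and O8 is bonded to C9, the carbonyl carbon that bears the furan ring. In the product, N2 is bonded to C1 and C9, and C1 is double-bonded to O8.

B: Which bonds change, then?

A: N2-C9 forms and O8-C9 breaks. In the drawing, C1-O8 rises to a double bond and C1-N2 drops to a single bond.

B: What did the forecaster make of that for the barrier?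

A: The forecaster pictured a tight concerted shift through a ring of N2, C1, O8 and C9. It reasoned that the angles around C1 and C9 would be badly compressed. It thought that the furan ring and the methyl group on N2 would hardly alter the character of the shift. It expected the barrier to come mainly from that compression.

B: And the shape of the transition state?

A: The forecaster expected both partial bonds to be stretched to similar lengths. It reasoned that N2-C9 should be somewhat longer than O8-C9. It thought that C9 should keep its trigonal character. The forecaster argued that the constrained ring would keep the transition state central.

B: Now the calculation. What are the energies?

A: For the energies, the level is ωB97M-V/def2-TZVP//B3LYP-D3(BJ)/def2-SVP in the gas phase and the energies are given in electronic energy, unless something else is named; a barrier is counted from the minimum at the reactant end of the path. The calculation finds a reaction energy in electronic energy between the minima at the two ends of the path at ωB97M-V/def2-TZVP//B3LYP-D3(BJ)/def2-SVP in the gas phase that comes to -15.4 kcal/mol.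

B: And the climb to the saddle point?

A: The climb comes out as a 22.9 kcal/mol barrier in electronic energy above the minimum at the reactant end of the path at ωB97M-V/def2-TZVP//B3LYP-D3(BJ)/def2-SVP in the gas phase. The blind forecast of 32.0 kcal/mol for the barrier in electronic energy above the minimum at the reactant end of the path at ωB97M-V/def2-TZVP//B3LYP-D3(BJ)/def2-SVP in the gas phase was 9.1 kcal/mol too high.

B: Is that saddle point the one for this shift? What moves in it?

A: It has a single imaginary frequency of 406i cm-1. Of the stretching of the two forming and breaking bonds in the imaginary mode, N2-C9 makes up 39%. Of the stretching of the two forming and breaking bonds in the imaginary mode, O8-C9 makes up 61%.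

B: Take the bond to nitrogen. What is its length?

A: The optimised structure has N2-C9 at 1.91 Å at the transition state, and the path closes with N2-C9 at 1.42 Å at the product end of the path. The blind forecast of 1.95 Å for N2-C9 at the transition state was 0.04 Å too long, which counts as a hit.

B: And the bond to oxygen?

A: The path opens with O8-C9 at 1.39 Å at the reactant end of the path, and the saddle region has O8-C9 at 1.77 Å at the transition state. The forecast of 1.85 Å for O8-C9 was 0.08 Å too long, which counts as a hit.

B: How far have the bonds come in electronic terms?

A: For these numbers, by bond order is meant the Wiberg bond order in the IAO basis, by charge the IAO charge, at B3LYP-D3(BJ)/def2-SVP. The two bonds at C9 stand with a bond order of 0.42 for N2-C9 at the transition state and a bond order of 0.47 for O8-C9. The two bonds at C1 stand with a bond order of 1.32 for C1-O8 and a bond order of 1.60 for C1-N2.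

B: Where does the charge sit on the way there?

A: The oxygen starts as O8 with a charge of -0.33 e at the reactant end of the path and then appears as O8 with a charge of -0.42 e at the transition state. The carbonyl carbon starts as C9 with a charge of 0.52 e at the reactant end of the path and then appears as C9 with a charge of 0.48 e at the transition state.

B: Put the bond orders on a scale from reactant to product.

A: N2-C9 has covered 40% of the way to its product bond order, and O8-C9 has covered 50% of the way to its product bond order. On average the two forming and breaking bonds stand at 45% of their change in bond order, and the same point has a synchronicity of 0.89 at the transition state. The blind forecast that the transition state would be central holds: the saddle point is central.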